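`C[S@@:9](=O)[O:4][CH2:7][C:2](C=O)=[CH2:5]`

A: The ring to look at holds five atoms at the transition state: S9, O4, C7, C2 and C5. The step as drawn runs `C[S@@:9](=O)[O:4][CH2:7][C:2](C=O)=[CH2:5]>>C[S@:9](=O)([CH2:5][C:2](C=O)=[CH2:7])=[O:4]`.

B: What happens in that ring?

A: C5-S9 forms and C7-O4 breaks. C2-C7 rises to a double bond, C5-C2 drops to a single bond, and O4-S9 rises to a double bond.

A: As drawn, from left to right, this step is a [2,3] rearrangement of an allyl sulfinate to an allyl sulfone.

B: How high is the barrier, then? And how many numbers can claim that name? Does the kind of energy move it? Does the level? Does the surrounding medium?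

A: We need a convention. Unless something else is named, barriers are counted from the reactant at its lowest located minimum and given in electronic energy, in the gas phase, at ωB97M-V/def2-TZVP//B3LYP-D3(BJ)/def2-SVP. On that count, the calculation gives a barrier of 32.3 kcal/mol at ωB97M-V/def2-TZVP//B3LYP-D3(BJ)/def2-SVP in the gas phase, in electronic energy, above the reactant at its lowest located minimum.

B: That is the bare electronic energy. What comes in with zero-point energy?

A: Zero-point energy is the vibrational energy that a molecule keeps even in its lowest state. With it, the saddle point has a barrier of 31.4 kcal/mol at ωB97M-V/def2-TZVP//B3LYP-D3(BJ)/def2-SVP in the gas phase, in electronic energy with zero-point energy, above the reactant at its lowest located minimum.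

B: And enthalpy?

A: Here the step has a barrier of 31.1 kcal/mol at ωB97M-V/def2-TZVP//B3LYP-D3(BJ)/def2-SVP in the gas phase, in enthalpy, above the reactant at its lowest located minimum.

B: Free energy?

A: The harmonic treatment yields a barrier of 32.2 kcal/mol at ωB97M-V/def2-TZVP//B3LYP-D3(BJ)/def2-SVP in the gas phase, in free energy (harmonic, 1 atm), above the reactant at its lowest located minimum. With the other standard state, it yields a barrier of 32.2 kcal/mol at ωB97M-V/def2-TZVP//B3LYP-D3(BJ)/def2-SVP in the gas phase, in free energy (harmonic, 1 M), above the reactant at its lowest located minimum.

B: What about the low modes?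

A: Treated after Grimme, they give a barrier of 31.8 kcal/mol at ωB97M-V/def2-TZVP//B3LYP-D3(BJ)/def2-SVP in the gas phase, in free energy (low modes after Grimme, 1 atm), above the reactant at its lowest located minimum. With the other standard state, they give a barrier of 31.8 kcal/mol at ωB97M-V/def2-TZVP//B3LYP-D3(BJ)/def2-SVP in the gas phase, in free energy (low modes after Grimme, 1 M), above the reactant at its lowest located minimum.

B: Now keep the geometries and change the level. What comes out?

A: One set of structures, the saddle point and the minima on both sides as optimised at B3LYP-D3(BJ)/def2-SVP, gives a barrier in electronic energy above the reactant at its lowest located minimum in the gas phase of 33.4 kcal/mol at B3LYP-D3(BJ)/def2-SVP, 30.8 kcal/mol at B3LYP-D3(BJ)/6-31G(d), 31.7 kcal/mol at ωB97X-D/def2-TZVP and 32.3 kcal/mol at ωB97M-V/def2-TZVP.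

B: And counted against the level of the geometries themselves?

A: Going from B3LYP-D3(BJ)/def2-SVP to B3LYP-D3(BJ)/6-31G(d)//B3LYP-D3(BJ)/def2-SVP, in electronic energy in the gas phase, lowers the barrier, counted from the reactant at its lowest located minimum, by 2.6 kcal/mol. Likewise, going from B3LYP-D3(BJ)/def2-SVP to ωB97X-D/def2-TZVP//B3LYP-D3(BJ)/def2-SVP, in electronic energy in the gas phase, lowers the barrier, counted from the reactant at its lowest located minimum, by 1.7 kcal/mol.

B: What does a continuum around the molecule do to the barrier?

A: Going from the gas phase to a conductor-like polarizable continuum model of acetonitrile at B3LYP-D3(BJ)/def2-SVP, in electronic energy, lowers the barrier, counted from the reactant at its lowest located minimum, by 2.0 kcal/mol. Next, going from the gas phase to the SMD (solvation model based on density) continuum model of acetonitrile at B3LYP-D3(BJ)/def2-SVP, in electronic energy, lowers the barrier, counted from the reactant at its lowest located minimum, by 1.6 kcal/mol. Then, going from the gas phase to a conductor-like polarizable continuum model of toluene at B3LYP-D3(BJ)/def2-SVP, in electronic energy, lowers the barrier, counted from the reactant at its lowest located minimum, by 1.2 kcal/mol. Last, going from the gas phase to the SMD (solvation model based on density) continuum model of toluene at B3LYP-D3(BJ)/def2-SVP, in electronic energy, moves the barrier, counted from the reactant at its lowest located minimum, by 0.9 kcal/mol: the two values count as about the same.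

B: Where does the step lead?

A: The step has a -0.9 kcal/mol reaction energy at B3LYP-D3(BJ)/def2-SVP in the gas phase, in electronic energy, between the minima at the two ends of the path. The step shows a -15.7 kcal/mol reaction energy at ωB97M-V/def2-TZVP//B3LYP-D3(BJ)/def2-SVP in the gas phase, in electronic energy, between the minima at the two ends of the path.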